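`C[CH2:9][C:7](=O)/[C:5](N)=[CH:6]/N`

The bond that has to be made is C9-C6, and the bond that has to be given up is C9-C7. The starting material is `C[CH2:9][C:7](=O)/[C:5](N)=[CH:6]/N`. Its ethyl group hangs on the carbonyl carbon C7 through the methylene C9; C7 is joined to C5, which bears an amino group, and C5 is double-bonded to C6, which bears the other amino group and one hydrogen. In the product `C[CH2:9][C@H:6](N)[C:5](N)=[C:7]=O` the ethyl group stands on C6. C5-C6 drops to a single bond, and C7-C5 rises to a double bond, so C7 ends up doubly bonded on both sides, to C5 and to oxygen. The ethyl group has moved from one end of the chain C7, C5, C6 to the other end, and C6 has become a stereocentre.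

At the saddle point the reacting atoms C9, C7, C5 and C6 form a ring of four atoms.

How high is the climb for passing a carbon group across in this way? What does the product cost against the starting material? And how does the answer depend on the level that is named with it?

A word on the convention before any energy: the level is B3LYP-D3(BJ)/def2-SVP in the gas phase and the energies are given in electronic energy, unless something else is named; a barrier is counted from the minimum at the reactant end of the path. The saddle point and both minima were optimised at that level, and the other levels are single points on those structures.

For the balance of the step, the geometry's own level has a reaction energy in electronic energy between the minima at the two ends of the path at B3LYP-D3(BJ)/def2-SVP in the gas phase that comes to 27.0 kcal/mol. On the height of the climb, keeping the structures of the saddle point and of the minima on both sides as B3LYP-D3(BJ)/def2-SVP gave them, the barrier in electronic energy above the minimum at the reactant end of the path in the gas phase is 75.9 kcal/mol at B3LYP-D3(BJ)/def2-SVP, 79.7 kcal/mol at M06-2X/def2-TZVP and 79.0 kcal/mol at ωB97M-V/def2-TZVP.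

Now each of the other levels against the geometry's own. As for the shift of the barrier, going from B3LYP-D3(BJ)/def2-SVP to M06-2X/def2-TZVP//B3LYP-D3(BJ)/def2-SVP, in electronic energy in the gas phase, raises the barrier, counted from the minimum at the reactant end of the path, by 3.8 kcal/mol. The balance of the step is then a reaction energy in electronic energy between the minima at the two ends of the path at M06-2X/def2-TZVP//B3LYP-D3(BJ)/def2-SVP in the gas phase that comes to 24.5 kcal/mol.

Then the remaining level: going from B3LYP-D3(BJ)/def2-SVP to ωB97M-V/def2-TZVP//B3LYP-D3(BJ)/def2-SVP, in electronic energy in the gas phase, raises the barrier, counted from the minimum at the reactant end of the path, by 3.1 kcal/mol. The single points here yield a reaction energy in electronic energy between the minima at the two ends of the path at ωB97M-V/def2-TZVP//B3LYP-D3(BJ)/def2-SVP in the gas phase that comes to 24.3 kcal/mol.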